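`Cl[C:1]#[N+:6][O-:3].C=CCOC(=O)[CH:8]=[CH2:9]`

The ring of atoms in which the bonds change holds C1, N6, O3, C8 and C9, and all five carry their labels in the reaction as drawn: `Cl[C:1]#[N+:6][O-:3].C=CCOC(=O)[CH:8]=[CH2:9]>>C=CCOC(=O)[C@H:8]1[O:3][N:6]=[C:1](Cl)[CH2:9]1`. As drawn, from left to right, this step is a 1,3-dipolar cycloaddition of a nitrile oxide to an alkene.

The left partner, `Cl[C:1]#[N+:6][O-:3]`, is the nitrile oxide. Its reacting chain runs from C1 through N6 to O3, with a triple bond between C1 and N6, a formal positive charge on N6 and a formal negative charge on O3. C1 bears a chlorine atom, the one substituent of this molecule. The right partner, `C=CCOC(=O)[CH:8]=[CH2:9]`, is allyl acrylate, and its reacting double bond is C8-C9. C9 is a methylene end that bears two hydrogens. C8 bears one hydrogen and the carbonyl carbon of the ester group, whose single-bonded oxygen carries the allyl group. That allyl group ends in a second carbon-carbon double bond, which has no label, stands apart from the reacting atoms and is drawn unchanged in the product.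

Two bonds form. C1-C9 joins the chlorine-bearing carbon of the nitrile oxide to the methylene end of the alkene, and O3-C8 joins the oxygen of the nitrile oxide to the carbon that bears the ester group. No bond breaks outright. C1-N6 drops to a double bond, and C9-C8 drops to a single bond. The formal charges on N6 and O3 are absent from the drawn product.

The product, `C=CCOC(=O)[C@@H:8]1[CH2:9][C:1](Cl)=[N:6][O:3]1`, is a dihydroisoxazole. Its ring runs from O3 to N6, on to C1, C9 and C8, and back to O3. The chlorine atom remains on C1, which is double-bonded to N6. C9 is a ring methylene between C1 and C8. C8 is bonded to O3 and bears the ester group and one hydrogen, and it is drawn as a stereocentre. At the saddle point C1, N6, O3, C8 and C9 form a ring of five atoms.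

Counted from the complex of the two partners, the energies are electronic, at B3LYP-D3(BJ)/def2-SVP in the gas phase; how far a bond has come is measured by the share made of its change in Wiberg bond order from end to end of the path. 8.4 kcal/mol is the barrier, -43.9 kcal/mol the reaction energy. The saddle point in numbers: C1-C9 2.26 Å (bond order 0.25) and O3-C8 2.47 Å (bond order 0.15). There the two forming bonds have come 21% of their way on the mean; in its class, 1,461 steps computed alike, the median is 26% and eight of ten lie between 21% and 31%: this step lies at the lower edge of that span, within a point of its end. Cut in two at their median reaction energy, -34.6 kcal/mol, these steps part so: the more downhill half has its saddle points at a median of 24%, the other half at 29%: in this class the bonds have come less far at the saddle points of the more downhill steps; this step is of the more downhill half. Beside two other classes computed alike, from the most downhill on, each with its median reaction energy and the median of how far the bonds have come at its saddle points: this step's class, 1,461 steps: -34.6 kcal/mol, 26%; a hetero-Diels-Alder reaction of a heterodiene with an alkene, 165 steps: -29.0 kcal/mol, 35%; a cheletropic loss of sulfur dioxide from a 3-sulfolene to a diene, 408 steps: +1.1 kcal/mol, 54%. On a next step of this step's class allow for 5 points to either side of the class's median: eight of ten or more of its steps lie within that; less far the more downhill that next step is. For steps of this kind the more reliable ωB97M-V/def2-TZVP puts the reaction energy about 10 kcal/mol lower than B3LYP-D3(BJ)/def2-SVP does, which would make it about -54 kcal/mol for this step. At ωB97M-V/def2-TZVP the median reaction energy for this step's class would be about -45 kcal/mol in place of -34.6 kcal/mol. At ωB97M-V/def2-TZVP the median reaction energy for the cheletropic loss of sulfur dioxide from a 3-sulfolene to a diene would be about +14 kcal/mol in place of +1.1 kcal/mol.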